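In `C[CH3:1].[H]/N=[CH:3]\[NH:9]N(C)C>>CN(C)[NH2:9].[H]/N=[CH:3]\[CH2:1]C` the bonds to make are C1-C3 and N9-H1, and the bonds to break are C1-H1 and C3-N9. A carbon-carbon bond forms, a hydrogen-nitrogen bond forms, a carbon-hydrogen bond breaks and a carbon-nitrogen bond breaks: this step and the other members of its class, steps that start from two molecules, taken from a public data set and computed anew, share this pattern of bonds. The sorting looks at the changing bonds and at which of them share an atom, at nothing beyond in the molecules; the members hold up to 10 non-hydrogen atoms.

C1 is one of the two carbons of ethane, `C[CH3:1]`. It bears H1 and two further hydrogens, and its one carbon neighbour is a methyl group. The other partner, `[H]/N=[CH:3]\[NH:9]N(C)C`, has C3 at its centre. C3 bears one hydrogen, a double bond to a nitrogen that carries a hydrogen of its own, and a single bond to N9. N9 in turn bears one hydrogen and a single bond to a further nitrogen, and that further nitrogen carries two methyl groups. Both partners are neutral as drawn. The reacting atoms are C1 and H1 on the ethane side, C3 and N9 on the other. H1 passes from C1 to N9, and C1 takes the place of N9 on C3. At the saddle point these reacting atoms form a ring of four atoms. What is new in the products: N9 now bears two hydrogens in `CN(C)N`, and C3 now bears an ethyl group, attached through C1, in `[H]/N=C\CC`.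

On geometries from B3LYP-D3(BJ)/def2-SVP throughout: electronic energies in the gas phase, with barriers from the separated molecules. This step's barrier reads 88.7 kcal/mol at M06-2X/def2-TZVP and 89.3 kcal/mol at ωB97M-V/def2-TZVP, a move by +0.6 kcal/mol. Eight of ten of the 130 steps of its class computed alike show a move between -0.9 kcal/mol and +0.5 kcal/mol, with a median of 0.0 kcal/mol: this step lies over the upper end of that span. The class's median move is small, 0.0 kcal/mol, so it is the allowance that counts; for a next step of this class computed alike, add the class's median to its barrier at M06-2X/def2-TZVP and allow 0.9 kcal/mol either way for the barrier at ωB97M-V/def2-TZVP: in the class itself that held for eight of ten or more of the steps. Left as it stands, this step's 88.7 kcal/mol at M06-2X/def2-TZVP lies 0.6 kcal/mol from its barrier at ωB97M-V/def2-TZVP; once the median is added the distance is 0.6 kcal/mol (the sum: 88.7 kcal/mol): within the allowance; the allowance is the greater distance from the median to an end of the span, so a step past the end nearer the median may still lie within it. The 130 steps counted include this step.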